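Question: which bonds change in `O=C[C:6]#[N+:3][S-:9].CC/[CH:5]=[CH:2]/C=O>>CC[C@@H:5]1[S:9][N:3]=[C:6](C=O)[C@H:2]1C=O`, and what barrier does the calculation give for the step?

Answer: two bonds have to be made, C6-C2 and S9-C5, and no drawn bond breaks: C6-N3 goes from triple to double, and C2-C5 drops to a single bond. Take the left-hand partner along its chain. A formyl group stands on C6, C6 is triply bonded to N3, and N3 carries S9 at the end of the chain. As drawn, N3 bears a formal positive charge and S9 a formal negative charge, so the partner is neutral overall. Its two ends are C6 and S9, with N3 between them. The right-hand partner is an unsaturated aldehyde: the ethyl group stands on C5, the formyl group on C2, and these two groups are trans across the double bond as drawn.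

The drawn product says which end meets which. C6 is joined to C2, the carbon with the formyl group, and S9 is joined to C5, the carbon with the ethyl group. So a five-membered ring closes, running S9, N3, C6, C2, C5 and back to S9. Inside that ring the double bond stands between N3 and C6, and S9 holds two single bonds, to N3 and to C5. No atom of the product bears a formal charge. C2 and C5 are stereocentres as drawn, each with one hydrogen, and the two formyl groups sit on the neighbouring ring atoms C6 and C2.

What remains is the height of the barrier for this step. Energies are electronic, at B3LYP-D3(BJ)/def2-SVP; the barrier is counted from the complex of the two partners; each number in a solvent rests on single points at the gas-phase geometries and is set against the gas phase; 0.5 kcal/mol or less counts as about the same. The calculation gives a barrier of 10.5 kcal/mol in the gas phase for this step. Acetonitrile lowers the barrier by 0.7 kcal/mol in the conductor-like model and lowers it by 0.2 kcal/mol in SMD: the second counts as about the same as in the gas phase. Toluene lowers the barrier by 0.3 kcal/mol in the conductor-like model and raises it by 0.6 kcal/mol in SMD: the first counts as about the same as in the gas phase. In the conductor-like model the barrier comes out about the same in acetonitrile and in toluene: 0.4 kcal/mol apart. The charges are IAO charges. The labelled atoms are C6, N3 and S9 of the left-hand partner and C2 and C5 of the right-hand partner, and at them C6-C2 and S9-C5 form, C6-N3 goes from triple to double, and C2-C5 drops to a single bond. At the transition state the labelled atoms bear 0.19 e more charge, signs aside, than at the reactant end of the path. Take 100 steps computed alike whose labelled atoms bear over 0.10 e more charge, signs aside, at the transition state: acetonitrile in the conductor-like model lowers the barrier in 62 of them, leaves it about the same in 21 and raises it in 17; this step is among the 62 with the lower barrier; in SMD acetonitrile leaves this step's barrier about the same.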